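`Clc1ccccc1[N:2]=[N+:5]=[N-:3].N#C[C:9](C#N)=[CH2:1]>>N#C[C:9]1(C#N)[N:2](c2ccccc2Cl)[N:5]=[N:3][CH2:1]1`

`CC[N:2]=[N+:5]=[N-:3].N#C[C:9](C#N)=[CH2:1]>>CC[N:2]1[N:5]=[N:3][CH2:1][C:9]1(C#N)C#N`

Each of the two reactions drawn here, read from left to right, is a 1,3-dipolar cycloaddition of an azide to an alkene.

One change separates the two drawings: the group on N2. The 2-chlorophenyl member has a benzene ring there, bonded to N2 through one ring carbon, with chlorine on the ring carbon next to it. The ethyl member has an ethyl group there, bonded to N2 through its methylene carbon. Everything else in the two reactions is the same. The azide is a chain of three nitrogens: N2 carries the group, N5 in the middle has the formal positive charge, and N3 at the free end has the formal negative charge. The partner in both members is an alkene: C1 is a bare methylene end, and C9 carries two cyano groups. Two bonds form, N2-C9 and N3-C1, and nothing is drawn as breaking. C9-C1 drops to a single bond, and so does N2-N5. The changed group sits right on a reacting atom: N2 is one end of a new bond. The products are five-membered rings made of N2, N5, N3, C1 and C9, with a double bond between N5 and N3. In each ring N2 has three single bonds: to N5, to C9, and to its group, the 2-chlorophenyl ring in one product and the ethyl group in the other.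

No structure is optimised anew for either level: the geometries are those of B3LYP-D3(BJ)/def2-SVP; all barriers here are electronic energies in the gas phase; at 1.0 kcal/mol or less a gap counts as too close to call; both members' barriers are counted from the separated molecules. At B3LYP-D3(BJ)/def2-SVP, the 2-chlorophenyl member has a barrier of 8.3 kcal/mol and the ethyl member one of 9.8 kcal/mol: the two lie 1.5 kcal/mol apart, and the 2-chlorophenyl member has the lower barrier. For the 2-chlorophenyl member the barrier at ωB97M-V/def2-TZVP is 15.0 kcal/mol, for the ethyl member it is 15.9 kcal/mol, a gap of 0.9 kcal/mol: too close to call. The change from B3LYP-D3(BJ)/def2-SVP to ωB97M-V/def2-TZVP moves the 2-chlorophenyl member's barrier by +6.7 kcal/mol and the ethyl member's by +6.1 kcal/mol: the gap (the ethyl member's barrier less the 2-chlorophenyl member's) goes from +1.5 kcal/mol to +0.9 kcal/mol and so moves by 0.6 kcal/mol. Across 648 counted pairs of 640 reactions in this class, 6.3 kcal/mol is the median size of a barrier's move and 0.4 kcal/mol that of a gap's; eight of ten gaps move by 0.8 kcal/mol or less; counted over the 382 pairs whose gap is called at B3LYP-D3(BJ)/def2-SVP: the same order at ωB97M-V/def2-TZVP in 328, the other order in none, too close to call in 54; this pair is one of those counted. Should a further pair of this class come up, the gap at B3LYP-D3(BJ)/def2-SVP carries over to ωB97M-V/def2-TZVP as it is, within 0.8 kcal/mol in eight cases of ten; the barriers themselves move at least twice as far: 6.3 kcal/mol in the median against 0.4 kcal/mol; these numbers are on the change of level alone, not on how true either level is. Worked on this pair: a move of 0.6 kcal/mol, within the allowance of 0.8 kcal/mol; the 2-chlorophenyl member has the lower barrier at B3LYP-D3(BJ)/def2-SVP; at ωB97M-V/def2-TZVP the two are too close to call.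

How often such an estimate holds was counted on some computed cases of the class; for further cases it may hold less often.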